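At the reactant end of the path every bond is still as drawn on the left, and the drawing is all a chemist has to go on: `C[N-:7][N+:8]#[C:6]C(F)(F)F.CCC(=O)/[CH:2]=[CH:5]/C>>CCC(=O)[C@H:2]1[N:7](C)[N:8]=[C:6](C(F)(F)F)[C@@H:5]1C`. On the left stands a chain of three atoms, N7, N8 and C6. N7 carries a methyl group and the formal negative charge, N8 carries the formal positive charge, and C6 carries the trifluoromethyl group. The other partner is a ketone with an ethyl group on one side of the carbonyl; on the other side stands C2, joined by a double bond to C5, and C5 carries a methyl group.

As drawn, from left to right, this step is a 1,3-dipolar cycloaddition of a nitrile imine to an alkene.

Reading the two sides against each other shows what has to happen. The new bonds are C6-C5 and N7-C2, so two bonds form and a ring closes through N7, N8, C6, C5 and C2. C5-C2 drops to a single bond. C6-N8 is drawn triple on the left and double on the right. C2 and C5 become ring carbons, C2 still holding the carbonyl group and C5 still holding the methyl group. Every atom of both partners ends up in the one product.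

What a synthetic chemist wants from the calculation is the height of the climb, where its top lies, and what the step pays back. Energies are given in electronic energy at B3LYP-D3(BJ)/def2-SVP in the gas phase and a barrier is counted from the complex of the two partners, unless something else is named, and by bond order is meant the Wiberg bond order in the IAO basis.

Take the two pairs of atoms that have to bond, C6 with C5 and N7 with C2. The point at 2% of the stretch of the path in which the bonds change has an electronic energy at B3LYP-D3(BJ)/def2-SVP in the gas phase of 5.0 kcal/mol above the complex of the two partners, with 2.62 Å for C6-C5 (bond order 0.08), 2.75 Å for N7-C2 (0.04).

Where does the transition state lie? The transition state lies at 27% of the stretch of the path in which the bonds change.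

How high is the climb to it? The climb comes out as a 7.0 kcal/mol barrier at B3LYP-D3(BJ)/def2-SVP in the gas phase, in electronic energy, above the complex of the two partners. Beside it stands a 10.2 kcal/mol barrier at ωB97M-V/def2-TZVP//B3LYP-D3(BJ)/def2-SVP in the gas phase, in electronic energy, above the complex of the two partners.

How far have the two forming bonds come at the transition state? The two forming bonds have made 20% of their change in bond order at the transition state, on average: by that measure (under 40% early, over 60% late) it is early; where it lies on the way, in per cent of the stretch, is another measure. The path has a single stage.

Now look again at C6 with C5 and at N7 with C2, the pairs that close the ring. The point at 51% of the stretch of the path in which the bonds change has an electronic energy at B3LYP-D3(BJ)/def2-SVP in the gas phase of 0.4 kcal/mol above the complex of the two partners, with 1.98 Å for C6-C5 (bond order 0.61), 2.27 Å for N7-C2 (0.40). From the point at 51% of that stretch the energy has 58.9 kcal/mol yet to fall to the minimum at the product end of the path. Over the path the calculation finds a reaction energy of -58.5 kcal/mol at B3LYP-D3(BJ)/def2-SVP in the gas phase, in electronic energy, between the minima at the two ends of the path.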